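The hydrogen member is drawn as `C[C@@:9]12CC[C@@H:7]([N:1]=[N:5]1)[N:2]=[N:4]2>>C[C:9]1=[N:5][N:1]=[CH:7]CC1.[N:2]#[N:4]`, the carbamoyl member as `C[C@:9]12C[C@H](C(N)=O)[C@H:7]([N:1]=[N:5]1)[N:2]=[N:4]2>>C[C:9]1=[N:5][N:1]=[CH:7][C@@H](C(N)=O)C1.[N:2]#[N:4]`. The pair shown is made of two reactions of a single class: each time, from left to right as drawn, a retro-Diels-Alder loss of dinitrogen from the bridged adduct of an azine and an alkene or allene.

One substituent separates the two structures: the carbamoyl member bears a carbamoyl group on a chain carbon at the position where the hydrogen member bears a hydrogen atom. The left-hand side of each reaction is a single bridged molecule with two bridgehead carbons, C9, which carries a methyl group, and C7, which carries a hydrogen atom. Three bridges join them: a two-carbon chain, N1 with N5, and N2 with N4. The right-hand side is two molecules, dinitrogen and a six-membered ring. The bonds C9-N4 and N2-C7 are gone in both members. The right-hand side has double bonds at C9-N5 and C7-N1 where the left-hand side has single bonds, a triple bond at N2-N4 where it has a double bond, and a single bond at N1-N5 where it has a double bond. On the left-hand side of the carbamoyl member the group stands on the chain carbon bonded to C7, next to an atom whose bonds change; on the right-hand side it stands on the ring carbon bonded to C7, with a methylene carbon between it and C9.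

At neither level is a structure relaxed again: reactants and products stand as optimised at B3LYP-D3(BJ)/def2-SVP; a reaction energy is, for both members, the difference between the separate, relaxed molecules of the two sides, left-hand side subtracted from right-hand side; gas phase and electronic energy are common to the four reaction energies; two reaction energies within 1.0 kcal/mol of each other are too close to call; otherwise the more negative one is named as the lower. The hydrogen member's reaction energy at B3LYP-D3(BJ)/def2-SVP amounts to -32.3 kcal/mol, the carbamoyl member's to -34.3 kcal/mol: a difference of 2.0 kcal/mol, and the carbamoyl member lies lower. At ωB97M-V/def2-TZVP the hydrogen member shows a reaction energy of -35.4 kcal/mol, the carbamoyl member one of -37.7 kcal/mol; the two differ by 2.3 kcal/mol, with the carbamoyl member the lower. The carbamoyl member's reaction energy less the hydrogen member's equals the energy of an exchange on paper, in which the carbamoyl member's reaction runs forwards and the hydrogen member's backwards. The hydrogen member's reaction energy shifts by -3.1 kcal/mol between B3LYP-D3(BJ)/def2-SVP and ωB97M-V/def2-TZVP; the carbamoyl member's shifts by -3.4 kcal/mol; the difference was -2.0 kcal/mol and becomes -2.3 kcal/mol: a change of 0.3 kcal/mol. The count for this class covers 416 pairs built from 385 reactions: this change of level shifts a reaction energy by 3.1 kcal/mol and the difference within a pair by 0.2 kcal/mol, median sizes; in eight pairs out of ten the difference changes by at most 0.5 kcal/mol; ranking is possible at B3LYP-D3(BJ)/def2-SVP for 191 pairs: at ωB97M-V/def2-TZVP the ranking comes out the same in 168, opposite in none, too close to call in 23; this pair was itself counted for the class. If a further pair from the class is to be judged, the difference at ωB97M-V/def2-TZVP can be put equal to the one at B3LYP-D3(BJ)/def2-SVP, a rule that is off by 0.5 kcal/mol or less eight times out of ten; the lower member stays the lower in 168 of 191 pairs that can be ranked; a difference changes by 0.2 kcal/mol in the median, a reaction energy on its own shifts by 3.1 kcal/mol: at least twice as much; the accuracy of either level is not what these counts test. For this pair the rule is off by 0.3 kcal/mol, a miss within the 0.5 kcal/mol that covers eight pairs in ten; the ranking is the same both times: the carbamoyl member lies lower at B3LYP-D3(BJ)/def2-SVP and at ωB97M-V/def2-TZVP.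

How often such an estimate holds was counted on some computed cases of the class; for further cases it may hold less often.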